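How large is the correction to the barrier of this step, of which sign, and what margin do I keep on a further step of the same class?

Let us begin with the groups on the reacting atoms, as they stand in `C[CH:3]([NH2:5])[CH2:7][O:2]O>>C[CH:3]([O:2]O)[CH2:7][NH2:5]`. This step is classed by the bonds that change in it: a carbon-nitrogen bond forms, a carbon-oxygen bond forms, a carbon-nitrogen bond breaks and a carbon-oxygen bond breaks; the other members are steps that start from one molecule, taken from two public data sets and computed anew, that share this pattern. For the class it counts which bonds change and which of them share an atom, nothing else in the molecule; no member has more than 9 non-hydrogen atoms.

The reactant is a chain of three carbons with a hydroperoxy group at one end. C3 is the middle carbon of that chain: it carries a hydrogen, a methyl group and the amino nitrogen N5, and it is bonded to C7. C7 is the methylene carbon at the end of the chain, with two hydrogens. O2 is the oxygen attached to C7, and beyond O2 stands a second oxygen that bears a hydrogen. N5 bears two hydrogens. Every atom in the drawing is neutral, and all its bonds are single. One molecule enters the step and one isomer of it leaves. C3-N5 breaks and C7-O2 breaks; C7-N5 forms and C3-O2 forms. At the saddle point C3, N5, C7 and O2 make up a ring of four atoms. What is new in the product is the place of the two groups: the hydroperoxy group now stands on C3 through O2, and the amino group on C7 through N5.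

Measured from the minimum at the reactant end of the path, the two barriers share one level, B3LYP-D3(BJ)/def2-SVP, which also gave geometries and harmonic frequencies; the gas counts as ideal, 1 atm, 298.15 K; in this class one molecule passes through the saddle point. To reach a free energy of activation the electronic barrier is corrected for zero-point energy, for thermal enthalpy and, through minus the temperature times its change, for entropy. A correction of -2.8 kcal/mol leads from this step's barrier of 81.3 kcal/mol in electronic energy to 78.5 kcal/mol in free energy. In the 104 steps counted for this class the median correction is -4.1 kcal/mol, four in five from -5.5 kcal/mol to -2.4 kcal/mol; this step's correction lies inside that range. Taking 4.1 kcal/mol off the electronic barrier of each of these steps gave the one in free energy to within 1.7 kcal/mol in at least four cases in five: the margin to keep. The rule's answer for this step is 77.2 kcal/mol, the calculated barrier 78.5 kcal/mol; they part by 1.3 kcal/mol: inside the margin.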